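`COc1cccc(-c2cccc[c:2]2[N+:8]#[C-:7])c1`

Two bonds to settle in this step, C2-C7 and C2-N8, on the drawing: `COc1cccc(-c2cccc[c:2]2[N+:8]#[C-:7])c1>>COc1cccc(-c2cccc[c:2]2[C:7]#[N:8])c1`. The step drawn here, read from left to right, is a rearrangement of an isocyanide to a nitrile.

Notes for later, starting with the count: one bond forms, C2-C7, and one breaks, C2-N8.

Left side: a biphenyl, two benzene rings joined through one carbon-carbon single bond. One ring carries a methoxy group, meta to that link. The other ring carries the isocyanide group on C2, the ring carbon ortho to the link. That group is attached through its nitrogen: C2 is bonded to N8, N8 is triple-bonded to C7, and C7 is the terminal atom with one neighbour. Formal charges as drawn: positive on N8, negative on C7, and the molecule is neutral overall.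

Right side: the isomeric biphenyl with a cyano group on C2, attached through its carbon. C2-C7 is the new bond, and C2-N8 is lost. C7 now sits between C2 and N8, triple-bonded to N8, and N8 is the terminal atom with one neighbour. Neither atom carries a formal charge here.

Neighbour by neighbour: C2 has three on each side, two ring carbons plus one atom of the group, and that third neighbour is N8 on the left and C7 on the right. C7 has one neighbour on the left and two on the right; N8 has two on the left and one on the right. None of C2, C7 and N8 carries a hydrogen on either side.

Each reaction energy is taken between the reactant and the product, each at its lowest located minimum; both levels are run on one set of geometries, from B3LYP-D3(BJ)/def2-SVP; all energies are electronic energies in the gas phase. For this step the calculation gives a reaction energy of -19.7 kcal/mol at B3LYP-D3(BJ)/def2-SVP and of -20.2 kcal/mol at ωB97M-V/def2-TZVP: the reaction energy shifts by -0.5 kcal/mol. For this class (192 counted steps), the median shift is -0.5 kcal/mol and eight of ten fall between -0.6 kcal/mol and -0.3 kcal/mol; among those counted, this step lies inside that span. For a further step of this class, its reaction energy at B3LYP-D3(BJ)/def2-SVP less 0.5 kcal/mol stands for the one at ωB97M-V/def2-TZVP, give or take 0.2 kcal/mol, that span's farthest reach from its median; the margin is on the shift between the two levels alone, not on how accurate either level is. On this step -19.7 kcal/mol less 0.5 kcal/mol gives -20.2 kcal/mol, which is the value computed at ωB97M-V/def2-TZVP to the tenth.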